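`C[C:9]#[N+:1][C-:7](c1ccc(Br)cc1)[CH:3]=[C:5](C)[CH3:2]>>C/[CH:9]=[N:1]/[C:7](c1ccc(Br)cc1)=[CH:3]\[C:5](C)=[CH2:2]`

`C[C:9]#[N+:1][C-:7](c1c(F)c(F)c(F)c(F)c1F)[CH:3]=[C:5](C)[CH3:2]>>C/[CH:9]=[N:1]/[C:7](c1c(F)c(F)c(F)c(F)c1F)=[CH:3]\[C:5](C)=[CH2:2]`

The two reactions drawn here belong to one class: read from left to right, each is a [1,6] shift of hydrogen from a methyl group, cis to the dipole on the far carbon of the vinyl group, to the nitrile carbon of a C-vinyl nitrile ylide, giving a 2-azatriene.

Same in both the 4-bromophenyl member and the pentafluorophenyl member: a chain of six heavy atoms running C9, N1, C7, C3, C5, C2. C9 is the nitrile carbon and carries a methyl group. N1 bears the formal plus charge and C7 the formal minus charge. C3 carries one hydrogen and is double-bonded to C5. C5 carries two methyl groups, and one of them is the reacting one: its carbon is C2, and H2 is one of its hydrogens.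

H2 travels from one end of the chain to the other. The H2-C9 bond forms and the H2-C2 bond breaks. In the same step, C2-C5 rises to a double bond, C3-C7 rises to a double bond, and C5-C3 drops to a single bond.

The one group that differs is the aryl ring on C7. In the 4-bromophenyl member, a bromine sits para to the ring carbon attached to C7. In the pentafluorophenyl member, fluorine occupies all five of the other ring positions. C7 is an end of C3-C7, two bonds from C9 and three from C2.

The products are neutral azatrienes. C9 carries the former H2 and its methyl group and is double-bonded to N1, which is singly bonded to C7. The aryl ring stays on C7, and the chain ends in a methylene group, C2.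

Each structure is the one optimised at B3LYP-D3(BJ)/def2-SVP, whatever the level of its energy; the kind of energy and the medium stay the same throughout: electronic energy, in the gas phase; a barrier means, for both members, the height above the reactant at its lowest located minimum; at 1.0 kcal/mol or less a gap counts as too close to call.

The 4-bromophenyl member comes to a barrier of 10.7 kcal/mol at B3LYP-D3(BJ)/def2-SVP, the pentafluorophenyl member to one of 12.2 kcal/mol: the two lie 1.5 kcal/mol apart, and the 4-bromophenyl member has the lower barrier.

The barriers at B3LYP-D3(BJ)/def2-TZVP are 12.2 kcal/mol for the 4-bromophenyl member and 13.1 kcal/mol for the pentafluorophenyl member, a gap of 0.9 kcal/mol: too close to call.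

With the change of level the 4-bromophenyl member's barrier moves by +1.5 kcal/mol and the pentafluorophenyl member's by +0.9 kcal/mol; with its sign, as the pentafluorophenyl member's barrier less the 4-bromophenyl member's, the gap reads +1.5 kcal/mol and then +0.9 kcal/mol: a move of 0.6 kcal/mol.

Across 123 counted pairs of 113 reactions in this class, by size, the median move is 1.3 kcal/mol for a barrier and 0.3 kcal/mol for a gap, and eight gaps of ten move by 0.6 kcal/mol or less; taken over the 40 pairs whose gap is called at B3LYP-D3(BJ)/def2-SVP: the same order at B3LYP-D3(BJ)/def2-TZVP in 31, the other order in none, too close to call in 9; this pair is one of those counted.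

Turning to a further pair of the class, what the gap is at B3LYP-D3(BJ)/def2-SVP serves as the estimate at B3LYP-D3(BJ)/def2-TZVP, and eight of ten stay within 0.6 kcal/mol of that; the barriers themselves move at least twice as far: 1.3 kcal/mol in the median against 0.3 kcal/mol; the 0.6 kcal/mol comes from the spread of the gaps' moves and says nothing of the error of either level.

This pair's own move of the gap, 0.6 kcal/mol, lies within the 0.6 kcal/mol that covers eight cases of ten; the 4-bromophenyl member has the lower barrier at B3LYP-D3(BJ)/def2-SVP; at B3LYP-D3(BJ)/def2-TZVP the two are too close to call.

How often such an estimate holds was counted on some computed cases of the class; for further cases it may hold less often.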